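`O=[C:7]=[CH:2]F.C1CC([CH:4]=[O:1])C1`

Which bonds have to be made and which broken, among C2, C4, C7 and O1, to pass from one side to the other of `O=[C:7]=[CH:2]F.C1CC([CH:4]=[O:1])C1>>O=[C:7]1[C@H:2](F)[C@@H:4](C2CCC2)[O:1]1`?

The step drawn here, read from left to right, is a [2+2] cycloaddition of a ketene with a carbonyl compound to a beta-lactone.

Two bonds form: C2-C4 and C7-O1. C2-C7 drops to a single bond, and C4-O1 drops to a single bond. Each of these two atom pairs is joined by a double bond on the reactant side and by a single bond on the product side, and no bond between the labelled atoms is lost outright.

What does each reactant bring to those atoms? The ketene `O=[C:7]=[CH:2]F` has C7 as its central carbon, double-bonded to C2 and to an unlabelled oxygen. C2 bears one fluorine and one hydrogen. The aldehyde `[O:1]=[CH:4]C1CCC1` has its carbonyl group in C4 and O1. C4 bears one hydrogen and a cyclobutyl group.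

What stands on the product side? The beta-lactone `O=[C:7]1[O:1][C@H:4](C2CCC2)[C@H:2]1F` has a four-membered ring of three carbons and one oxygen, with the atoms in the order C7, C2, C4, O1. The unlabelled oxygen is the carbonyl oxygen on C7. O1 is the ring oxygen, bonded to C7 and C4. C2 and C4 are stereocentres, each drawn with a defined configuration.

A reaction energy is the difference between the separate, relaxed molecules of the two sides; all energies are electronic energies in the gas phase; one set of geometries, optimised at B3LYP-D3(BJ)/def2-SVP, serves both levels.

For this step the calculation gives a reaction energy of -45.2 kcal/mol at M06-2X/def2-TZVP and of -46.4 kcal/mol at ωB97M-V/def2-TZVP: a shift of -1.2 kcal/mol.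

For this class (383 counted steps), shifts run from -2.2 kcal/mol to -1.2 kcal/mol in eight cases of ten, with a median of -1.7 kcal/mol; this step, one of those counted, lies at the upper end of that span.

For a further step in this class, the class's rule gives that step's reaction energy at ωB97M-V/def2-TZVP as the one at M06-2X/def2-TZVP less 1.7 kcal/mol; 0.5 kcal/mol is the margin, as far as that span reaches from the median; it is the shift's spread that the margin measures: how near either level comes to the true value is another matter.

Worked on this step, -45.2 kcal/mol less 1.7 kcal/mol makes -46.9 kcal/mol; the value computed at ωB97M-V/def2-TZVP is -46.4 kcal/mol, a gap of 0.5 kcal/mol, inside the margin.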